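Start with what the drawing itself commits to: `C=CC[N:4]=[N+:6]=[N-:7].CO[C:8](C)=[CH2:2]>>C=CC[N:4]1[N:6]=[N:7][C@@:8](C)(OC)[CH2:2]1`. An allyl group sits on N4, at one end of the chain N4, N6, N7, and N7 at the other end carries no substituent. On the other partner, C8 bears a methyl group and a methoxy group, while C2 is a bare methylene end. N4-C2 and N7-C8 form, and a five-membered ring closes through N4, N6, N7, C8 and C2.

The step drawn here, read from left to right, is a 1,3-dipolar cycloaddition of an azide to an alkene.

What could be inferred before any energy is known? The forecaster reasoned that the allyl group would leave a plain alkyl azide in all but name. It judged that this azide would be a sluggish dipole. The methoxy group should help by donation, but the forecaster thought that help would stop short of a strong acceleration. The two groups on C8 should also add a further cost. For the overall energy, the forecaster reasoned that two new sigma bonds should outweigh the lost carbon-carbon pi bond and part of the azide's pi system. It expected the lost conjugation of the oxygen and the quaternary centre at C8 to temper that gain. The forecaster concluded that the step would run downhill.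

Which barrier, though, and counted how? For what follows, unless something else is named, barriers are counted from the separated molecules and given in electronic energy, in the gas phase, at ωB97M-V/def2-TZVP//B3LYP-D3(BJ)/def2-SVP. The calculation gives the step a barrier of 26.8 kcal/mol at ωB97M-V/def2-TZVP//B3LYP-D3(BJ)/def2-SVP in the gas phase, in electronic energy, above the separated molecules. The blind forecast of 19.0 kcal/mol for the barrier in electronic energy above the separated molecules at ωB97M-V/def2-TZVP//B3LYP-D3(BJ)/def2-SVP in the gas phase came out 7.8 kcal/mol too low.

Does that figure survive a change in the kind of energy? Zero-point motion brings a barrier of 27.5 kcal/mol at ωB97M-V/def2-TZVP//B3LYP-D3(BJ)/def2-SVP in the gas phase, in electronic energy with zero-point energy, above the separated molecules. Enthalpy brings a barrier of 27.0 kcal/mol at ωB97M-V/def2-TZVP//B3LYP-D3(BJ)/def2-SVP in the gas phase, in enthalpy, above the separated molecules. What of free energy? The saddle point stands at a barrier of 40.6 kcal/mol at ωB97M-V/def2-TZVP//B3LYP-D3(BJ)/def2-SVP in the gas phase, in free energy (harmonic, 1 atm), above the separated molecules. And the low modes? Their treatment yields a barrier of 41.0 kcal/mol at ωB97M-V/def2-TZVP//B3LYP-D3(BJ)/def2-SVP in the gas phase, in free energy (low modes after Grimme, 1 atm), above the separated molecules.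

One more choice needs checking. The standard state names the pressure or concentration at which every species is reckoned, and for a dissolved substance it is a fixed concentration. On that footing the harmonic treatment has a barrier of 38.7 kcal/mol at ωB97M-V/def2-TZVP//B3LYP-D3(BJ)/def2-SVP in the gas phase, in free energy (harmonic, 1 M), above the separated molecules. The Grimme treatment has a barrier of 39.1 kcal/mol at ωB97M-V/def2-TZVP//B3LYP-D3(BJ)/def2-SVP in the gas phase, in free energy (low modes after Grimme, 1 M), above the separated molecules.

Are the separated molecules the right zero at all? The two partners also form a complex, and the computed climb from it is a barrier of 30.8 kcal/mol at ωB97M-V/def2-TZVP//B3LYP-D3(BJ)/def2-SVP in the gas phase, in electronic energy, above the complex of the two partners. Counted from the complex of the two partners the barrier in electronic energy at B3LYP-D3(BJ)/def2-SVP in the gas phase is 7.0 kcal/mol higher than counted from the separated molecules. The depth of the complex is no sharp number here: in a double-zeta basis close partners borrow each other's basis functions, and that lowers both the complex and the transition state by a few kcal/mol against the separated molecules. The same zero in free energy brings a barrier of 32.1 kcal/mol at ωB97M-V/def2-TZVP//B3LYP-D3(BJ)/def2-SVP in the gas phase, in free energy (low modes after Grimme, 1 atm), above the complex of the two partners.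

Where does the step lead? The calculation adds a -28.1 kcal/mol reaction energy at ωB97M-V/def2-TZVP//B3LYP-D3(BJ)/def2-SVP in the gas phase, in electronic energy, between the separate, relaxed molecules of the two sides. The blind forecast of -25.0 kcal/mol for the reaction energy in electronic energy between the separate, relaxed molecules of the two sides at ωB97M-V/def2-TZVP//B3LYP-D3(BJ)/def2-SVP in the gas phase came out 3.1 kcal/mol too high. The path has a -24.3 kcal/mol reaction energy at ωB97M-V/def2-TZVP//B3LYP-D3(BJ)/def2-SVP in the gas phase, in electronic energy, between the minima at the two ends of the path. It also has a -18.6 kcal/mol reaction energy at B3LYP-D3(BJ)/def2-SVP in the gas phase, in electronic energy, between the minima at the two ends of the path.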